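The forecaster thought first of a thermal ring closure, in which the two ends of a four-carbon chain would be joined. The structures themselves show what has to happen. The open chain `C/[CH:6]=[CH:3]/[CH:2]=[CH:7]/N` bears a methyl group on C6 and an amino group on C7, and the product `C[C@H:6]1[CH:3]=[CH:2][C@@H:7]1N` is a ring of four carbon atoms. C7-C6 forms. C7-C2 drops to a single bond, C2-C3 rises to a double bond, and C3-C6 drops to a single bond. The four reacting atoms make up the ring of the transition state.

The forecaster reasoned that closing an open chain to a small ring would cost energy. From this the forecaster inferred that the transition state should lie late on the path, and that the new bond should already be substantially made there. The length of C7-C6 at the saddle point was accordingly expected to stand nearer to its value in the ring than to the separation in the open chain.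

On the barrier, the forecaster argued that the penalty of the small ring would be largely paid at the saddle point, while the conjugation of the chain would be given up. The forecaster held that the amino group stabilizes the open chain by conjugation, and that this would be partly lost as C7 becomes pyramidal. In the forecaster's view the amino group would therefore not help the closure and might make it somewhat harder. The forecaster assumed that the approach of the methyl and amino ends would add a further cost. On these arguments the forecaster expected a high climb from the reactant minimum.

The geometry comes before the energies. The located saddle point has a single imaginary frequency of 459i cm-1, and along the path the bonds change in one stage. The calculation gives C7-C6 at 2.14 Å at the transition state, to be set beside C7-C6 at 1.59 Å at the product end of the path.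

How far each bond has gone is a question for the bond orders; by bond order is meant the Wiberg bond order in the IAO basis, by charge the IAO charge, at B3LYP-D3(BJ)/def2-SVP. The calculation gives C7-C6 with a bond order of 0.52 at the transition state, and C7-C6 has made 52% of its change in bond order. Around the rest of the ring it gives C7-C2 with a bond order of 1.23, C2-C3 with a bond order of 1.64 and C3-C6 with a bond order of 1.29. The charges on the two joining carbon atoms can be followed as well. At C7 the calculation finds -0.01 e on C7 at the reactant end of the path and 0.00 e on C7 at the transition state. At C6 it finds -0.15 e on C6 at the reactant end of the path and -0.18 e on C6 at the transition state.

The energies need a convention: the level is ωB97M-V/def2-TZVP//B3LYP-D3(BJ)/def2-SVP in the gas phase and the energies are given in electronic energy, unless something else is named; a barrier is counted from the minimum at the reactant end of the path. The calculation gives a 37.2 kcal/mol barrier in electronic energy above the minimum at the reactant end of the path at ωB97M-V/def2-TZVP//B3LYP-D3(BJ)/def2-SVP in the gas phase. For the closure as a whole it gives a reaction energy of 12.2 kcal/mol in electronic energy between the minima at the two ends of the path at ωB97M-V/def2-TZVP//B3LYP-D3(BJ)/def2-SVP in the gas phase.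

The verdicts can now be taken item by item. On the length of the new bond, the blind forecast of 2.12 Å for C7-C6 at the transition state came out 0.02 Å too short, which counts as a hit. On the position of the saddle point along the path, the blind forecast that the transition state would be late does not hold: this is a central transition state. On the height of the climb, the blind forecast of 46.0 kcal/mol for the barrier in electronic energy above the minimum at the reactant end of the path at ωB97M-V/def2-TZVP//B3LYP-D3(BJ)/def2-SVP in the gas phase came out 8.8 kcal/mol too high.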